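A: In `C[C:2]([CH3:8])=[CH:6][N-:10][N+:7]#[C:5]c1cccc([N+](=O)[O-])c1>>C[C:2](=[CH2:8])/[CH:6]=[N:10]\[N:7]=[CH:5]\c1cccc([N+](=O)[O-])c1`, H8-C8 has to break and H8-C5 has to form. The step drawn here, read from left to right, is a [1,6] shift of hydrogen from a methyl group, cis to the dipole on the far carbon of the vinyl group, to the nitrile carbon of an N-vinyl nitrile imine, giving an azine. This shift is one of two rival steps of this nitrile imine, and this calculation does not show it to beat the other, ring closure to a 4H-pyrazole.

B: Walk me along the chain. What sits on or next to the reacting atoms?

A: C8 is a methyl carbon on C2, and C2 also carries the other methyl group and a double bond to C6. C6 is joined to N10, which bears the formal negative charge. N7 bears the formal positive charge and has a triple bond to C5. C5 carries the nitrophenyl ring and has no hydrogen in the reactant.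

B: What does the rest of the chain have to do to get from the left side to the right?

A: C8-C2 rises to a double bond, C6-N10 rises to a double bond, and C2-C6 drops to a single bond. N7-C5 is drawn triple on the left and double on the right. The formal charges on N10 and N7 are gone in the product.

B: The hydrogen has to cross from one end of that chain to the other. How long are its two bonds on the way?

A: The path runs from H8-C8 at 1.11 Å at the reactant end of the path to H8-C5 at 1.10 Å at the product end of the path. The calculation has H8-C5 at 1.39 Å and H8-C8 at 1.34 Å at the transition state. As for terms, bond orders are Wiberg bond orders in the IAO basis and charges are IAO charges, at B3LYP-D3(BJ)/def2-SVP.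

B: How far has each bond come, then?

A: H8-C8 stands at 47% of its change in bond order at the transition state, and H8-C5 stands at 45% of its change in bond order. At the transition state, H8-C8 and H8-C5 are about equally far along.

B: Where does that put the saddle point between reactant and product, and is there any intermediate stop?

A: The saddle point is central, and the path has a single stage.

B: What has the chain done by then?

A: The computed structure has a C8-C2 bond order of 1.27 at the transition state and a C6-N10 bond order of 1.31. Beside them stand a C2-C6 bond order of 1.49 and an N7-C5 bond order of 1.88.

B: What charge does the hydrogen carry on its way across?

A: The path carries a charge of 0.14 e on H8 at the reactant end of the path, then a charge of 0.13 e on H8 at the transition state. The donor carbon shows a charge of -0.39 e on C8 at the reactant end of the path, then a charge of -0.35 e on C8 at the transition state. The receiving carbon shows a charge of 0.01 e on C5 at the reactant end of the path, then a charge of -0.01 e on C5 at the transition state.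

B: How high is the climb?

A: For the energies, here the level is ωB97X-D/def2-TZVP//B3LYP-D3(BJ)/def2-SVP in the gas phase, energies are told in electronic energy and a barrier is measured from the reactant at its lowest located minimum, save where something else is named. The step faces a barrier that comes to 25.3 kcal/mol above the reactant at its lowest located minimum, in electronic energy at ωB97X-D/def2-TZVP//B3LYP-D3(BJ)/def2-SVP in the gas phase.

B: And where does it end?

A: The step closes with a reaction energy that comes to -25.1 kcal/mol between the reactant and the product, each at its lowest located minimum, in electronic energy at ωB97X-D/def2-TZVP//B3LYP-D3(BJ)/def2-SVP in the gas phase.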